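`O[C@:7]1([CH3:9])C[C@H:4]1[OH:8]`

At the saddle point the reacting atoms H8, O8, C4, C7, C9 and H9 form a ring of six atoms, and every bond that changes lies in that ring. The reactant `O[C@:7]1([CH3:9])C[C@H:4]1[OH:8]` carries a hydroxyl group on C4 and a methyl group, C9 with its hydrogens, on the neighbouring ring carbon C7, which bears a hydroxyl group of its own. C4 and C7 are two corners of a three-membered carbon ring in the drawn molecule. Going round the reacting atoms, O8-H8 breaks, C7-C4 breaks and C9-H9 breaks, while H9-H8 forms. The two hydrogen atoms leave as `[H][H]`. The carbon skeleton that remains is an open chain, `O[C:7](C[CH:4]=[O:8])=[CH2:9]`. In it C4-O8 rises to a double bond, which makes C4 an aldehyde carbon, and C9-C7 rises to a double bond, which leaves C7 as the hydroxyl-bearing carbon of an enol. Three bonds break and one forms in this single step, written in full as `O[C@:7]1([CH3:9])C[C@H:4]1[OH:8]>>O[C:7](C[CH:4]=[O:8])=[CH2:9].[H][H]`.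

The structures say which bonds change; they give no energy. How high is the saddle point above the reactant minimum? How does the product pair lie against that minimum? By how much does each number differ when the same stationary points are evaluated at another level? A convention is needed before any value is quoted: the level is B3LYP-D3(BJ)/def2-SVP in the gas phase and the energies are given in electronic energy, unless something else is named; a barrier is counted from the minimum at the reactant end of the path. The saddle point and the minima on both sides were optimised at this level, and each further level is a single point on those structures.

For the geometry's own level the calculation finds a barrier in electronic energy above the minimum at the reactant end of the path at B3LYP-D3(BJ)/def2-SVP in the gas phase that comes to 55.8 kcal/mol. The step comes with a 15.1 kcal/mol reaction energy in electronic energy between the minima at the two ends of the path at B3LYP-D3(BJ)/def2-SVP in the gas phase.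

The nearest relative by name leaves out the dispersion term. There the result is a barrier in electronic energy above the minimum at the reactant end of the path at B3LYP/def2-SVP//B3LYP-D3(BJ)/def2-SVP in the gas phase that comes to 57.5 kcal/mol. Its companion value is a 14.6 kcal/mol reaction energy in electronic energy between the minima at the two ends of the path at B3LYP/def2-SVP//B3LYP-D3(BJ)/def2-SVP in the gas phase. As for the term itself, at B3LYP-D3(BJ)/def2-SVP, in electronic energy, the D3(BJ) dispersion term lowers the barrier, counted from the minimum at the reactant end of the path, by 1.7 kcal/mol.

Next come the two levels with the triple-zeta basis set. The first of them yields a barrier in electronic energy above the minimum at the reactant end of the path at M06-2X/def2-TZVP//B3LYP-D3(BJ)/def2-SVP in the gas phase that comes to 66.5 kcal/mol. Set against the starting value, going from B3LYP-D3(BJ)/def2-SVP to M06-2X/def2-TZVP//B3LYP-D3(BJ)/def2-SVP, in electronic energy in the gas phase, raises the barrier, counted from the minimum at the reactant end of the path, by 10.7 kcal/mol. Between the end points it has a 20.5 kcal/mol reaction energy in electronic energy between the minima at the two ends of the path at M06-2X/def2-TZVP//B3LYP-D3(BJ)/def2-SVP in the gas phase.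

The remaining level returns a barrier in electronic energy above the minimum at the reactant end of the path at ωB97M-V/def2-TZVP//B3LYP-D3(BJ)/def2-SVP in the gas phase that comes to 66.1 kcal/mol. The products stand at an 18.4 kcal/mol reaction energy in electronic energy between the minima at the two ends of the path at ωB97M-V/def2-TZVP//B3LYP-D3(BJ)/def2-SVP in the gas phase. For the barrier, going from B3LYP-D3(BJ)/def2-SVP to ωB97M-V/def2-TZVP//B3LYP-D3(BJ)/def2-SVP, in electronic energy in the gas phase, raises the barrier, counted from the minimum at the reactant end of the path, by 10.3 kcal/mol.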